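The thiophene ring, the uracil ring and the sugar on its nitrogen stay untouched on both sides of this step. I write the whole change out: `[RhH:5]<-1(<-[C-:4]#[O+])(<-[P](C(C)(C)C)(C(C)(C)C)C(C)(C)C)(<-[CH2:1]=[CH:3]1c1sc(cc1)-c1c(=O)[nH]c(=O)n(c1)[C@@H]1O[C@H](CO)[C@@H](O)C1)<-[C-]#[O+]>>[Rh:5](<-[C-:4]#[O+])([C@H:3](c1ccc(-c2cn([C@@H]3O[C@@H]([C@H](C3)O)CO)c([nH]c2=O)=O)s1)[CH3:1])(<-[P](C(C)(C)C)(C(C)(C)C)C(C)(C)C)<-[C-]#[O+]`. The drawing shows an insertion of an alkene into a rhodium-hydrogen bond that gives the branched alkyl. I take every figure from one calculation. Behind structures and energies stands a neural network potential, OrbMol v2. Now I read the metal. The ligands of Rh5 at the start include tri-tert-butylphosphine and two carbon monoxide ligands. H5 sits directly on Rh5 as a hydride. The vinyl group on the thiophene holds Rh5 side-on through C1 and C3. C1 is the end carbon of that group, and C3 is the carbon carrying the ring. In the drawing C1-H5 forms while Rh5-H5 and Rh5-C1 break. C3 stays on Rh5 and becomes the metal-bound carbon of the alkyl, while C1 ends as a methyl group.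

The drawing leaves me several questions. How does the alkene sit against the hydride at the outset? How far has H5 travelled at the top of the climb? Does the metal still hold both alkene carbons there? Does the carbon monoxide labelled C4 feel the change? What does the step cost, and does it pay that back?

I begin with the alignment. The alkene starts turned across the bond from Rh5 to H5 and must line up on the way. Then I follow the hydrogen. In the starting form Rh5-H5 is 1.55 Å, at the top of the barrier 1.62 Å. C1-H5 runs from 1.52 Å at the top of the barrier to 1.09 Å in the final form. At the top of the barrier the angle Rh5-H5-C1 comes to 93°. Now I turn to the carbon chain and its hold on the metal. In the starting form C3-C1 is 1.39 Å, at the top of the barrier 1.42 Å, in the final form 1.54 Å. Rh5-C1 is 2.29 Å at the top of the barrier. Rh5-C3 is 2.27 Å at the top of the barrier. I still have the labelled ligand to check. At the top of the barrier Rh5-C4 measures 1.98 Å; it is 1.94 Å in the starting form and 1.86 Å in the final form.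

The energies come last. OrbMol v2 aims to copy ωB97M-V/def2-TZVPD; a small network trained at this level on like steps corrected its electronic energies. I set my reference point before reading them. Gas-phase electronic energy is meant, measured from the starting form. The climb comes to a barrier of 12.4 kcal/mol. The path was traced from a single starting conformer. The step ends 1.2 kcal/mol below its start. I add a caution about that last figure. The electronic energies hold no zero-point energy. I also note the limit of the search. Forms with the ligands rearranged were not computed.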